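Drawn as `C[C@@H:7]1[C:3](=O)[CH:1]=[C:5]1c1ccoc1>>C/[CH:7]=[C:5](/c1ccoc1)[CH:1]=[C:3]=O`, the reaction starts from a ring carbon, C7, that bears a methyl group and one hydrogen and is a drawn stereocentre. On one side C7 is bonded to the carbonyl carbon C3, and on the other to C5. C5 bears a furan ring, attached through a ring carbon, and is double-bonded to C1, which bears one hydrogen and is bonded to C3. The reactant is a ketone in a four-membered ring, and that ring also holds one carbon-carbon double bond. The product is an open-chain ketene. The ring opens at C3-C7, which breaks. C5-C7 rises to a double bond, and C3-C1 rises to a double bond as well, making C3 the central carbon of the ketene, with double bonds to C1 and to its oxygen. C1-C5 drops to a single bond and now links the two carbon-carbon double bonds. Across the new double bond between C5 and C7, the methyl group on C7 stands opposite the furan ring on C5.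

Of this reaction's class 40 reactions are computed by us and summarised on a card (the numbers of one class's reactions, counted together); each is, as drawn, an electrocyclic ring opening of a cyclobutenone to a vinylketene; they all start from a 4-methylcyclobutenone with a group at position 3; of each the card counts the path that forms the new stereogenic double bond in the (E) form. Electronic energies throughout, at ωB97M-V/def2-TZVP//B3LYP-D3(BJ)/def2-SVP in the gas phase; barriers are measured from the minimum at the reactant end of the path. The card's barriers: median 31.4 kcal/mol; eight in ten from 28.8 kcal/mol to 32.1 kcal/mol. The card's test on itself: each member is left out in turn and given the median of the others; the mean absolute error is 1.0 kcal/mol, and 78% of the estimates lie within two kcal/mol. The estimate for this reaction is 31.4 kcal/mol: the median of the members beside it. Computed for this reaction itself, the barrier is 31.1 kcal/mol. Of the card's barriers eight in ten fill a range, and this one lies inside it. The estimate missed by 0.3 kcal/mol, too high; that is smaller than the card's mean error of 1.0 kcal/mol. At the saddle point, C3-C7 spans 2.09 Å to 2.14 Å over the card's middle eight tenths, is estimated at 2.11 Å and calculated at 2.12 Å.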